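Start with what is drawn. The reactant `[CH2:3]=[CH:11][CH2:7][O:8][c:1]1[cH:13][cH:10][cH:5][c:4]([N+](=O)[O-])[cH:9]1` is a benzene ring with an allyl ether on C1 and a nitro group on C4. C9 is the ring carbon between them, so it has the ether carbon on one side and the nitro-bearing carbon on the other. In the product `[CH2:7]=[CH:11][CH2:3][C@H:9]1[C:1](=[O:8])[CH:13]=[CH:10][CH:5]=[C:4]1[N+](=O)[O-]` the allyl chain has moved onto C9. C9-C3 forms and O8-C7 breaks. C1-O8 rises to a double bond, the allyl double bond shifts from C3-C11 to C7-C11, and the ring is left as a dienone with a tetrahedral C9. The reacting atoms make a ring of six in the transition state, a chair.

The forecaster reasoned that the nitro group should make C9 a poorer partner for the allyl end. It also expected the nitro group next door to get in the way of the incoming chain, and it expected a barrier somewhat above that of the plain phenyl ether. For the reaction energy the forecaster reasoned that the new carbonyl group would slightly outweigh what the ring gives up, so that the dienone should lie a little below the ether.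

A convention is needed before any energy: barriers are counted from the reactant at its lowest located minimum; unless something else is named they are given in electronic energy, in the gas phase, at M06-2X/def2-TZVP//B3LYP-D3(BJ)/def2-SVP. At this level the calculation gives a barrier of 40.7 kcal/mol. On the height of the climb, the forecast of 34.0 kcal/mol for the barrier came out 6.7 kcal/mol too low. On the dienone, the blind forecast of -4.0 kcal/mol for the reaction energy between the separate, relaxed molecules of the two sides at M06-2X/def2-TZVP came out 17.5 kcal/mol too low.

That barrier is bare electronic energy. Zero-point energy is the vibrational energy a molecule keeps even at absolute zero. At this level, going from electronic energy to electronic energy with zero-point energy lowers the barrier by 1.4 kcal/mol. Enthalpy adds the thermal energy of motion at the working temperature. Here going from electronic energy to enthalpy lowers the barrier by 1.8 kcal/mol. Free energy brings in the entropy as well, with every vibration treated as a harmonic oscillator. For this step, going from electronic energy to free energy (harmonic, 1 atm) moves the barrier by 0.1 kcal/mol, which counts as about the same. The treatment after Grimme blends the entropy of each vibration from a harmonic oscillator and a free rotor, with a greater share of rotor for softer vibrations. The standard state can also be set to a concentration in place of a pressure. With both choices made the calculation gives a barrier of 39.9 kcal/mol in free energy (low modes after Grimme, 1 M) above the reactant at its lowest located minimum at M06-2X/def2-TZVP//B3LYP-D3(BJ)/def2-SVP in the gas phase.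

The starting point is the second choice. Counting from where the path itself ends on the ether side gives a barrier of 37.5 kcal/mol in electronic energy above the minimum at the reactant end of the path at M06-2X/def2-TZVP//B3LYP-D3(BJ)/def2-SVP in the gas phase.

The third choice is the level of theory, on one unchanged geometry: the same saddle point gives a barrier in electronic energy above the reactant at its lowest located minimum of 33.3 kcal/mol at B3LYP-D3(BJ)/def2-SVP, 31.7 kcal/mol at B3LYP-D3(BJ)/def2-TZVP, 42.2 kcal/mol at M06-2X/def2-SVP, 36.4 kcal/mol at PBE0-D3(BJ)/def2-SVP and 40.7 kcal/mol at M06-2X/def2-TZVP. Last comes the medium, where going from the gas phase to a conductor-like polarizable continuum model of toluene at B3LYP-D3(BJ)/def2-SVP moves the barrier by 1.0 kcal/mol, which counts as about the same, and going from the gas phase to a conductor-like polarizable continuum model of acetonitrile at B3LYP-D3(BJ)/def2-SVP lowers the barrier by 1.8 kcal/mol.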